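In the step `Fc1cc[nH:1][c:8](=[O:6])n1.[OH2:2]>>Fc1cc[n:1][c:8]([OH:6])n1.[OH2:2]`, H1-N1 and O2-H2 break, and H1-O2 and O6-H2 form. C8-O6 drops to a single bond. The ring of `[O:6]=[c:8]1nc(F)cc[nH:1]1` has six atoms, and N1 and O6 are both bonded to C8. The hydrogen H1 passes from N1 to O2, and H2 passes from O2 to O6. As drawn, from left to right, this step is a tautomerisation by a 1,3-proton shift over one relay molecule.

How high does the saddle point of this step stand? One structure can carry several correct answers to that question. Which kind of energy is quoted, and from which zero is the count taken? The setting, unless another is named: electronic energy, ωB97M-V/def2-TZVP//B3LYP-D3(BJ)/ma-def2-SVP (with p functions on hydrogen), a conductor-like polarizable continuum model of water, with a barrier measured from the separated molecules; the geometries were optimised in that medium too. The reference figure for this discussion is a barrier of 11.7 kcal/mol at ωB97M-V/def2-TZVP//B3LYP-D3(BJ)/ma-def2-SVP (with p functions on hydrogen) in a conductor-like polarizable continuum model of water, in electronic energy, above the separated molecules.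

The first correction concerns the vibrations at their zero point, and the calculation places the saddle point at a barrier of 10.3 kcal/mol at ωB97M-V/def2-TZVP//B3LYP-D3(BJ)/ma-def2-SVP (with p functions on hydrogen) in a conductor-like polarizable continuum model of water, in electronic energy with zero-point energy, above the separated molecules. The enthalpy scale carries a barrier of 8.8 kcal/mol at ωB97M-V/def2-TZVP//B3LYP-D3(BJ)/ma-def2-SVP (with p functions on hydrogen) in a conductor-like polarizable continuum model of water, in enthalpy, above the separated molecules. Free energy is the next scale, and on it the same saddle point stands at a barrier of 20.1 kcal/mol at ωB97M-V/def2-TZVP//B3LYP-D3(BJ)/ma-def2-SVP (with p functions on hydrogen) in a conductor-like polarizable continuum model of water, in free energy (harmonic, 1 atm), above the separated molecules. The treatment of the low modes after Grimme brings a barrier of 20.3 kcal/mol at ωB97M-V/def2-TZVP//B3LYP-D3(BJ)/ma-def2-SVP (with p functions on hydrogen) in a conductor-like polarizable continuum model of water, in free energy (low modes after Grimme, 1 atm), above the separated molecules. The standard state of the free energy of a dissolved species is the reference pressure or concentration to which that free energy is referred. On the molar standard state, the harmonic treatment comes to a barrier of 18.2 kcal/mol at ωB97M-V/def2-TZVP//B3LYP-D3(BJ)/ma-def2-SVP (with p functions on hydrogen) in a conductor-like polarizable continuum model of water, in free energy (harmonic, 1 M), above the separated molecules. The treatment of the low modes on that same standard state comes to a barrier of 18.4 kcal/mol at ωB97M-V/def2-TZVP//B3LYP-D3(BJ)/ma-def2-SVP (with p functions on hydrogen) in a conductor-like polarizable continuum model of water, in free energy (low modes after Grimme, 1 M), above the separated molecules.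

Each of these figures starts from the separated molecules. Yet `O=c1nc(F)cc[nH]1` and `O` can first meet as a complex, and that minimum at the reactant end of the path is a starting point of its own. How high does the saddle point stand above it? Counting from the complex, the calculation arrives at a barrier of 16.9 kcal/mol at ωB97M-V/def2-TZVP//B3LYP-D3(BJ)/ma-def2-SVP (with p functions on hydrogen) in a conductor-like polarizable continuum model of water, in electronic energy, above the complex of the two partners. The same zero, taken for the free energy with low modes after Grimme, carries a barrier of 14.7 kcal/mol at ωB97M-V/def2-TZVP//B3LYP-D3(BJ)/ma-def2-SVP (with p functions on hydrogen) in a conductor-like polarizable continuum model of water, in free energy (low modes after Grimme, 1 atm), above the complex of the two partners. How far apart do the two zeros lie? Counted from the complex of the two partners the barrier in electronic energy at B3LYP-D3(BJ)/ma-def2-SVP (with p functions on hydrogen) in a conductor-like polarizable continuum model of water is 5.5 kcal/mol higher than counted from the separated molecules. One caution: in a basis of this size each partner borrows the other's basis functions once the two are close, which lowers the complex and the transition state by a few kcal/mol against the separated molecules (basis-set superposition).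

Where does the step lead once O6-H2 stands? The pair at the far end is `Oc1nccc(F)n1` and `O`. The step shows a reaction energy of 6.0 kcal/mol at B3LYP-D3(BJ)/ma-def2-SVP (with p functions on hydrogen) in a conductor-like polarizable continuum model of water, in electronic energy, between the minima at the two ends of the path. The path has a reaction energy of 4.5 kcal/mol at ωB97M-V/def2-TZVP//B3LYP-D3(BJ)/ma-def2-SVP (with p functions on hydrogen) in a conductor-like polarizable continuum model of water, in electronic energy, between the minima at the two ends of the path.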